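`C/[N:7]=[N+:5](\C)[N-:1]C.FC(F)(F)[C:8]#[CH:2]>>C[N:7]1[N:5](C)[N:1](C)[C:8](C(F)(F)F)=[CH:2]1`

`C/[N:7]=[N+:5](\C)[N-:1]C(=O)C(F)(F)F.FC(F)(F)[C:8]#[CH:2]>>C[N:7]1[N:5](C)[N:1](C(=O)C(F)(F)F)[C:8](C(F)(F)F)=[CH:2]1`

The pair shown is made of two reactions of a single class: from left to right as drawn, a 1,3-dipolar cycloaddition of an azimine to an alkyne each time.

The single change between the two structures: the group on N1, a methyl group in the methyl member and a trifluoroacetyl group in the trifluoroacetyl member, bonded to N1 through its carbonyl carbon. Left-hand side of each reaction, two molecules. One is the azimine, an open chain of three nitrogens, N7, N5 and N1, with N7-N5 drawn double, N5-N1 drawn single, a positive formal charge on N5 and a negative one on N1; N7 and N5 each carry a methyl group. The other is the alkyne, with C2-C8 drawn triple; C2 carries a hydrogen and C8 a trifluoromethyl group. Right-hand side of each reaction, one molecule: a five-membered ring running N7, N5, N1, C8, C2 and back to N7, with no formal charges as drawn. Two bonds form, N7-C2 and N1-C8, the same two in both members. None of the drawn connections is gone. N7-N5 drops to a single bond, and C2-C8 is drawn double in the ring. The changed group sits directly on N1, one of the atoms whose bonds change: on the left-hand side on the chain end with the negative formal charge, on the right-hand side on the ring atom bonded to C8.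

The level B3LYP-D3(BJ)/def2-SVP and electronic energy are common to the four reaction energies; structures are not part of the comparison: reactants and products are the gas-phase ones in both media; a difference of 1.0 kcal/mol or less is too close to call; above that, the lower reaction energy is the more negative or less positive one; either member's reaction energy is a difference between the separate, relaxed molecules of the two sides: right-hand side less left-hand side. The reaction energies in the gas phase are -61.2 kcal/mol (the methyl member) and -67.4 kcal/mol (the trifluoroacetyl member); the two differ by 6.2 kcal/mol, with the trifluoroacetyl member the lower. The methyl member's reaction energy in a conductor-like polarizable continuum model of acetonitrile amounts to -56.6 kcal/mol, the trifluoroacetyl member's to -59.6 kcal/mol; the difference comes to 3.0 kcal/mol, and the lower value belongs to the trifluoroacetyl member. The difference, the trifluoroacetyl member's reaction energy less the methyl member's, is itself a reaction energy: that of a formal exchange, the trifluoroacetyl member's reaction run forwards and the methyl member's run backwards. On going from the gas phase to the conductor-like model of acetonitrile the reaction energy of the methyl member shifts by +4.6 kcal/mol, the one of the trifluoroacetyl member by +7.8 kcal/mol: the difference goes from -6.2 kcal/mol to -3.0 kcal/mol, a change of 3.2 kcal/mol. Within the class (570 counted pairs from 377 reactions), a pair's difference changes by a median of 1.4 kcal/mol, against 6.7 kcal/mol for a reaction energy alone, both as sizes; in eight pairs out of ten the change is 3.1 kcal/mol or less; of 447 pairs with a lower member in the gas phase, that member is still the lower in the conductor-like model of acetonitrile in 399, the other one in 4, and the call is too close in 44; that count includes this pair. For a pair of the class that was not counted, carry the difference in the gas phase over unchanged; eight times out of ten the difference in the conductor-like model of acetonitrile lies within 3.1 kcal/mol of that; of the 447 ranked pairs the ranking survives in 399; for a single reaction energy the median shift is 6.7 kcal/mol, two times the difference's 1.4 kcal/mol or more; agreement between the two settings is counted; the accuracy of the continuum model is a separate matter. The rule, applied to this pair, misses by 3.2 kcal/mol, outside the 3.1 kcal/mol allowed; and the trifluoroacetyl member keeps the lower reaction energy from the gas phase to the conductor-like model of acetonitrile.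

How often such an estimate holds was counted on some computed cases of the class; for further cases it may hold less often.

On the same geometries the more reliable ωB97M-V/def2-TZVP gives gas-phase reaction energies of -60.1 kcal/mol for the methyl member and -63.7 kcal/mol for the trifluoroacetyl member. In acetonitrile, by the same solvent shifts as above, they become -55.5 kcal/mol for the methyl member and -55.9 kcal/mol for the trifluoroacetyl member, so there the two reaction energies are too close to rank.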